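How high is the barrier of the step `C1[C@@H]2C([C@](C)(/C1=N/CC[N:5](CC)CC)CC2)(C)C.C[CH2:9][Br:7]>>C1[C@H]2C(C)(C)[C@@](C)(C1)/C(C2)=N/CC[N+:5]([CH2:9]C)(CC)CC.[Br-:7]`, and how long are the two changing bonds at the saddle point?

The forecaster reasoned that two neutral molecules would become a cation and an anion here, with nothing but the attraction between the ions to ease that charge separation. The amine nitrogen N5 should be a good nucleophile, and its alkyl groups should spread the developing positive charge. Both effects would bring the barrier down. The three branches on N5 and the methyl group on C9 were expected to make the backside approach costly. Bromide should be a good leaving group, which would help as well. The forecaster assumed that the flexible chain might let the bicyclic imine add some attraction between the partners, and that this would bring the counted barrier down too. For the geometry, the forecaster reasoned that bromide would have to be pulled out from C9 before enough ion-pair attraction developed, so C9-Br7 should be stretched well beyond its normal length. N5-C9 should be substantially formed, though the pressure at the tertiary nitrogen should keep it longer than in the product.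

The drawing shows a halide displacement at carbon by a tertiary amine. In the drawn structures, N5-C9 forms and C9-Br7 breaks, and bromine appears as the anion on the product side.

OrbMol v2 (a neural network potential) yielded energies and structures. The zero is the isolated molecules, with gas-phase electronic energy, where nothing else is named.

This step has a 22.7 kcal/mol barrier; the blind forecast of 20.0 kcal/mol for the barrier came out 2.7 kcal/mol too low. The path began from one starting conformer.

What does the transition state look like? Bond orders (Wiberg) and charges were taken from GFN2-xTB. The two reacting bonds show an N5-C9 bond order of 0.35 in the transition state and a C9-Br7 bond order of 0.52. The three reacting atoms stand at an angle N5-C9-Br7 of 160° at the saddle point.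

Now the lengths, one bond at a time. Bromoethane shows C9-Br7 at 1.96 Å at the path's start. Its counterpart in the saddle structure is a C9-Br7 distance of 2.54 Å in the transition structure, and the guess of 2.55 Å for C9-Br7 ended up 0.01 Å too long.

The product cation has N5-C9 at 1.52 Å at the path's product end. The optimised saddle structure has an N5-C9 length of 2.03 Å at the saddle, and the guess of 2.08 Å for N5-C9 lay 0.05 Å too long. The potential was built to copy ωB97M-V in def2-TZVPD.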